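`CC(=O)OCC/[C:7]([CH2:4]COC(C)=O)=[O+:9]/[O-:1]>>CC(=O)OCC/[C:7](=[CH:4]/COC(C)=O)[O:9][OH:1]`

`CCOC/[C:7]([CH2:4]OCC)=[O+:9]/[O-:1]>>CCOC/[C:7](=[CH:4]/OCC)[O:9][OH:1]`

Each of the two reactions drawn here, read from left to right, is a 1,4-shift of a hydrogen from the syn alkyl group of a carbonyl oxide to its end oxygen.

Same in both the acetoxymethyl member and the ethoxy member, drawn in that order: the reactant is a carbonyl oxide, with C7 double-bonded to O9, the positive formal charge on O9 and the negative one on the terminal O1. C7 carries two carbon arms, and C4, the methylene of one arm, holds the migrating H4. The bond changes are also shared. H4-O1 forms. H4-C4 breaks. C4-C7 rises to a double bond. C7-O9 drops to a single bond. O9 and O1 stay joined throughout, and both end up with no formal charge.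

The group on C4 is what changes. In the acetoxymethyl member, C4 bears an acetoxymethyl group, whose methylene carbon links C4 to the ester oxygen. In the ethoxy member, C4 bears an ethoxy group, with its oxygen bonded straight to C4. In each case the group sits directly on the carbon that gives up H4. Each reactant is symmetric: the second arm on C7 is a methylene carrying the same group as C4, and that arm stays as drawn through the reaction. The products are vinyl hydroperoxides: C7 keeps its second arm and holds O9, O1 holds the former H4, and C4 keeps its group and one hydrogen.

The barriers are given in electronic energy, all of them at B3LYP-D3(BJ)/def2-SVP; the geometries come from the gas phase for both media; gaps of 1.0 kcal/mol or less are left uncalled; either member's barrier starts from the reactant at its lowest located minimum.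

The acetoxymethyl member's barrier stands at 17.3 kcal/mol and the ethoxy member's at 24.1 kcal/mol in the gas phase: the two lie 6.8 kcal/mol apart, and the acetoxymethyl member has the lower barrier.

For the acetoxymethyl member the barrier in a conductor-like polarizable continuum model of acetonitrile is 19.5 kcal/mol, for the ethoxy member it is 26.9 kcal/mol; the gap is 7.4 kcal/mol, and the lower barrier is the acetoxymethyl member's.

The change from the gas phase to the conductor-like model of acetonitrile moves the acetoxymethyl member's barrier by +2.2 kcal/mol and the ethoxy member's by +2.8 kcal/mol; the gap between the two, counted as the ethoxy member's barrier less the acetoxymethyl member's, changes from +6.8 kcal/mol to +7.4 kcal/mol, by 0.6 kcal/mol.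

Over 82 counted pairs, made of 38 reactions of this class, a single barrier moves by a median of 2.2 kcal/mol, the gap of a pair by a median of 0.9 kcal/mol, signs left aside; eight of ten gaps stay within 1.9 kcal/mol; where the gap is called in the gas phase, in 54 pairs, the order holds in the conductor-like model of acetonitrile in 46, turns in 1 and is too close to call in 7; this pair is one of those counted.

When a further pair of the class is taken up, take the gap in the gas phase as the estimate of the gap in the conductor-like model of acetonitrile, usually to within 1.9 kcal/mol; the barriers themselves move at least twice as far: 2.2 kcal/mol in the median against 0.9 kcal/mol; these numbers leave aside how near the continuum model comes to the truth.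

Worked on this pair: a move of 0.6 kcal/mol, within the allowance of 1.9 kcal/mol; the pair's order holds: the acetoxymethyl member has the lower barrier in the gas phase and in the conductor-like model of acetonitrile.

How often such an estimate holds was counted on some computed cases of the class; for further cases it may hold less often.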